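`N#CC[C:7](CC#N)=[O+:1][O-:2].N#CCC[NH2:5]`

Two bonds have to form, C7-N5 and O2-H5, and one has to break, N5-H5, in the step `N#CC[C:7](CC#N)=[O+:1][O-:2].N#CCC[NH2:5]>>N#CCC[NH:5][C:7](CC#N)(CC#N)[O:1][OH:2]`. As drawn, from left to right, this step is an addition of an N-H bond across a carbonyl oxide.

Read the left side atom by atom. C7 carries two cyanomethyl groups and a double bond to O1. O1 stands between C7 and O2, with the formal positive charge on O1 and the formal negative charge on O2. In the amine, N5 bears two hydrogens, H5 among them, and a chain of two methylene groups that ends in a cyano group. On the right side, N5 is bonded to C7 and keeps one hydrogen, the former H5 is bonded to O2, and C7-O1 drops to a single bond. C7 now has four single bonds, to N5, to O1 and to the two cyanomethyl groups, and the formal charges are gone.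

N5 ends up on C7, and H5 passes to O2, two atoms along from C7. Energy and the progress of each bond along the path come from the calculation. What follows is electronic energy at B3LYP-D3(BJ)/def2-SVP in the gas phase, with each barrier counted from the complex of the two partners, wherever nothing else is named. The bond orders are of Wiberg's kind, in the IAO basis.

Where on the path does the transition state lie? 36% of the stretch of the path in which the bonds change lies before the transition state. The atoms to watch there are N5, C7, O2 and H5: at 36% of the stretch of the path in which the bonds change, the electronic energy at B3LYP-D3(BJ)/def2-SVP in the gas phase is 2.5 kcal/mol above the complex of the two partners, with C7-N5 at 2.07 Å (bond order 0.36), O2-H5 at 1.86 Å (0.11), N5-H5 at 1.05 Å (0.80).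

How high is that climb? It comes out as a barrier of 2.5 kcal/mol at B3LYP-D3(BJ)/def2-SVP in the gas phase, in electronic energy, above the complex of the two partners. Beside it stands a barrier of 2.6 kcal/mol at ωB97M-V/def2-TZVP//B3LYP-D3(BJ)/def2-SVP in the gas phase, in electronic energy, above the complex of the two partners.

How far have the three forming and breaking bonds come at the transition state, and does that place it early or late? Early or late is judged here by the bond orders: on average the three forming and breaking bonds have come 18% of their way at the transition state (early under 40%, late over 60%), which makes it early; the place on the way, in per cent of the stretch, is a second measure.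

Which of the two new bonds has come further there, C7-N5 or O2-H5? At the transition state, C7-N5 is further along than O2-H5. And how does C7-N5 stand against N5-H5? C7-N5 is further along than N5-H5 at the transition state. What about the two bonds at H5, N5-H5 and O2-H5? N5-H5 and O2-H5 are about equally far along at the transition state.

Do those two bonds at H5 change one after the other along the path? Along the path O2-H5 and N5-H5 change together. Along the path the bonds change in one stage.

Where on the stretch does C7-N5 reach half of its change? C7-N5 has made half of its change by 52% of the stretch of the path in which the bonds change. And the two bonds at H5? O2-H5 has made half of its change by 72% of that stretch. N5-H5 has made half of its change by 73% of that stretch.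

Look next at H5, N5, O2 and C7: at 99% of the stretch of the path in which the bonds change, the electronic energy at B3LYP-D3(BJ)/def2-SVP in the gas phase is 30.1 kcal/mol below the complex of the two partners, with C7-N5 at 1.48 Å (bond order 0.99), O2-H5 at 0.99 Å (0.76), N5-H5 at 1.83 Å (0.11). The point at 99% of that stretch is not the path's end: its energy stands 4.9 kcal/mol above the minimum at the product end of the path. The step has a reaction energy of -35.0 kcal/mol at B3LYP-D3(BJ)/def2-SVP in the gas phase, in electronic energy, between the minima at the two ends of the path.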